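Start with what is drawn. The azide `C[N:6]=[N+:8]=[N-:4]` carries a methyl group on N6; N8 is the middle nitrogen with the formal positive charge, and N4 is the bare terminal nitrogen with the formal negative charge. The enal `C[C:9](C)=[CH:3]C=O` has two methyl groups on C9 and, on C3, one hydrogen and the aldehyde group. In the product `C[N:6]1[N:8]=[N:4][C:9](C)(C)[C@H:3]1C=O` these atoms sit in one ring of five atoms. N6-C3 forms and N4-C9 forms, all in the same step. C3-C9 drops to a single bond, and N6-N8 drops to a single bond. So the methyl-bearing nitrogen ends up next to the carbon with the aldehyde, and the bare nitrogen ends up on the carbon with the two methyl groups. At the saddle point the reacting atoms form a ring of five atoms, and the aldehyde's carbonyl group is s-trans to the reacting C3-C9 double bond.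

What would one expect from the structures alone? The forecaster reasoned that this pairing of ends is the electronically weaker one. It thought that N6 would be the better donor end and that C9 would be the better acceptor site of the enal. The forecaster argued that joining N6 to C3 should therefore weaken the main overlap, so the barrier should lie above that of an ordinary azide and alkene pair. It expected extra distortion cost from the trisubstituted alkene as well. For the reaction energy, the forecaster reasoned that trading two pi bonds for two sigma bonds should release energy. It thought that the loss of conjugation with the aldehyde and the two methyl groups on C9 would trim that release.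

Convention for my notes: energies are given in electronic energy at ωB97M-V/def2-TZVP//B3LYP-D3(BJ)/def2-SVP in the gas phase, unless something else is named, and a barrier is counted from the separated molecules. For this saddle point the calculation gives a barrier of 20.1 kcal/mol in electronic energy above the separated molecules at ωB97M-V/def2-TZVP//B3LYP-D3(BJ)/def2-SVP in the gas phase. The blind forecast of 25.0 kcal/mol for the barrier in electronic energy above the separated molecules at ωB97M-V/def2-TZVP//B3LYP-D3(BJ)/def2-SVP in the gas phase was 4.9 kcal/mol too high. Across the step the computed value is a reaction energy of -29.9 kcal/mol in electronic energy between the separate, relaxed molecules of the two sides at ωB97M-V/def2-TZVP//B3LYP-D3(BJ)/def2-SVP in the gas phase. On the energy of the ring closure: the blind forecast of -22.0 kcal/mol for the reaction energy in electronic energy between the separate, relaxed molecules of the two sides at ωB97M-V/def2-TZVP//B3LYP-D3(BJ)/def2-SVP in the gas phase was 7.9 kcal/mol too high.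

Now the same geometries with other levels: with the saddle point and the minima on both sides kept as optimised at B3LYP-D3(BJ)/def2-SVP, the barrier in electronic energy above the separated molecules in the gas phase comes to 15.1 kcal/mol at B3LYP-D3(BJ)/def2-SVP, 21.8 kcal/mol at B3LYP/6-31G(d), 19.5 kcal/mol at ωB97X-D/6-311+G(d,p), 19.1 kcal/mol at ωB97X-D/def2-SVP and 20.1 kcal/mol at ωB97M-V/def2-TZVP. As shifts against the geometry's own level: set against B3LYP-D3(BJ)/def2-SVP, B3LYP/6-31G(d)//B3LYP-D3(BJ)/def2-SVP raises the barrier, counted from the separated molecules, by 6.7 kcal/mol, both in electronic energy in the gas phase. Next, set against B3LYP-D3(BJ)/def2-SVP, ωB97X-D/6-311+G(d,p)//B3LYP-D3(BJ)/def2-SVP raises the barrier, counted from the separated molecules, by 4.4 kcal/mol, both in electronic energy in the gas phase. Then, set against B3LYP-D3(BJ)/def2-SVP, ωB97X-D/def2-SVP//B3LYP-D3(BJ)/def2-SVP raises the barrier, counted from the separated molecules, by 3.9 kcal/mol, both in electronic energy in the gas phase.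

The media come at the end. Going from the gas phase to a conductor-like polarizable continuum model of toluene at B3LYP-D3(BJ)/def2-SVP, in electronic energy, moves the barrier, counted from the separated molecules, by 0.9 kcal/mol, which counts as about the same. Going from the gas phase to the SMD (solvation model based on density) continuum model of toluene at B3LYP-D3(BJ)/def2-SVP, in electronic energy, moves the barrier, counted from the separated molecules, by 0.3 kcal/mol, which counts as about the same. Going from the gas phase to a conductor-like polarizable continuum model of acetonitrile at B3LYP-D3(BJ)/def2-SVP, in electronic energy, raises the barrier, counted from the separated molecules, by 1.7 kcal/mol. Going from the gas phase to the SMD (solvation model based on density) continuum model of acetonitrile at B3LYP-D3(BJ)/def2-SVP, in electronic energy, moves the barrier, counted from the separated molecules, by 0.4 kcal/mol, which counts as about the same.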